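Let us start with what the forecaster could see: the two drawn reactants, the product, the list of bonds that change, and the question asked. What it could not see is any energy, length or bond order from the calculation. On the board we have `[H][H].[H]/[N:6]=[CH:2]/[C:5]#[C:7]O>>O[CH:7]=[C:5]=[CH:2][NH2:6]`. To fix names, partner A is `[H][H]`, which bears Ha and Hb, and partner B is `[H]/[N:6]=[CH:2]/[C:5]#[C:7]O`, which bears C2, C5, N6 and C7. Reading the drawing, C7-Ha forms, N6-Hb forms, and Hb-Ha breaks, and the reacting atoms N6, C2, C5, C7, Ha and Hb close a ring of six atoms at the saddle point.

Now the reasoning. The forecaster pictured six electrons moving round a cyclic array in a thermally allowed group transfer, and it reasoned that this would keep the barrier from being prohibitive although a strong bond in the hydrogen molecule must be given up. The forecaster thought the hydroxy group on C7 would push electron density into the alkyne and so should make C7 a poorer place for an arriving hydrogen. The forecaster argued that the nitrogen end should take its hydrogen readily, and that a polarised transition state would bring the barrier below that of an all-carbon case. For the geometry, it expected Hb-Ha to be clearly stretched while C7-Ha would still be long. The forecaster judged breaking and making to be comparably advanced, so it guessed a central transition state.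

We turn to the computed saddle point, geometry before energy. The optimised structure has C7-Ha at 1.63 Å at the transition state, against C7-Ha at 1.10 Å at the product end of the path. On that distance, the blind forecast of 1.55 Å for C7-Ha at the transition state came out 0.08 Å too short, which counts as a hit. The bond inside partner A starts with Hb-Ha at 0.77 Å at the reactant end of the path, and the saddle point shows Hb-Ha at 0.93 Å at the transition state. The forecast of 1.02 Å for Hb-Ha came out 0.09 Å too long, which counts as a hit. For completeness, the nitrogen end has N6-Hb at 1.50 Å, and the vibrational analysis shows a single imaginary frequency of 1129i cm-1.

Next we ask how high the saddle point lies. A word on convention: unless something else is named, an energy here is an electronic energy at ωB97M-V/def2-TZVP on geometries from B3LYP-D3(BJ)/def2-SVP in the gas phase, and a barrier is counted from the separated molecules. What does it cost to bend the two molecules into shape? In the calculation, the 7.9 kcal/mol of electronic energy to distort partner A, the 27.7 kcal/mol of electronic energy to distort partner B and the electronic interaction energy of -4.6 kcal/mol between them add up to the barrier of 31.0 kcal/mol in electronic energy above the separated molecules at B3LYP-D3(BJ)/def2-SVP in the gas phase. With another functional we find a 39.1 kcal/mol barrier in electronic energy above the separated molecules at M06-2X/def2-TZVP//B3LYP-D3(BJ)/def2-SVP in the gas phase. The reference value on our board is a 37.0 kcal/mol barrier in electronic energy above the separated molecules at ωB97M-V/def2-TZVP//B3LYP-D3(BJ)/def2-SVP in the gas phase. As for the height, the blind forecast of 40.0 kcal/mol for the barrier in electronic energy above the separated molecules at ωB97M-V/def2-TZVP//B3LYP-D3(BJ)/def2-SVP in the gas phase came out 3.0 kcal/mol too high.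

The remaining question is where along the path the saddle point sits. For the bookkeeping, bond orders are Wiberg bond orders in the IAO basis and charges are IAO charges, at B3LYP-D3(BJ)/def2-SVP. Bond by bond, C7-Ha has covered 31% of the way to its product bond order at the transition state, and N6-Hb has covered 34% of the way to its product bond order. For the bond in partner A, Hb-Ha has covered 42% of the way to its product bond order. Over all of them, the three forming and breaking bonds have made 36% of their change in bond order on average. Regarding the position of the saddle point, the blind forecast that the transition state would be central does not hold: this is an early transition state.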